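How high is the barrier when each of these two molecules turns about the bond between its ring systems? The origin of both energies and geometries is a neural network potential, OrbMol v2. I want to start from the structures and come to the numbers after them. The first is case A: `c12[n:2](C)[c:6]([n:3]c2cccc1)-[c:7]1[c:1]2n(n[c:5]1[S:4]C)c(c(c(N)n2)C#N)-c1cccs1`. The second is case B: `[C:11](#N)[c:13]1c(N)nc2[c:14]([c:15]1-[c:8]1[c:16](cc[s:9]1)[CH3:10])[CH2:12]CCCC2`.

What they share is a single bond joining two aromatic rings, C7-C6 in case A and C8-C15 in case B, with an atom on either side of that bond in each ring. In each the step is a biaryl-type turn through the plane. The differences begin with the ring sizes. Case A joins two five-membered rings: an imidazole fused to a benzene ring, and the pyrazole part of a fused bicycle. Case B joins a five-membered thiophene to a six-membered pyridine. The sulfur in case A sits outside the ring, as a methylthio group on C5, while S9 in case B is a ring member.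

Take case A first. Next to the axis of case A, C1 belongs to a fused ring, C5 bears a sulfur substituent, N3 is bare and N2 bears a methyl group. In the flat form of case A C5 lines up with N3, and C1 with N2. Those are the pairs to watch as the rings turn. Barriers start from the starting minimum, in gas-phase electronic energy. The computation yields a barrier of 3.3 kcal/mol for case A. A single starting conformer stands behind each barrier. The path reads simply from here. The twist of one ring against the other of case A moves from about 40° through 0° at the top of the barrier to about 40°. Where C5 of case A passes N3, S4···N3 closes to 2.77 Å at the top of the barrier. The end minus the start of case A is 0.0 kcal/mol, too little to call one the lower. The potential imitates ωB97M-V with def2-TZVPD.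

Now case B, with its seven-membered ring fused to the pyridine. Next to the axis of case B, C16 bears a methyl group, S9 is bare, C13 bears a cyano group and C14 belongs to a fused ring. Going through the plane brings C16 of case B past C14 and S9 past C13. Here the computation yields a saddle point 28.0 kcal/mol above the start for case B. The twist about C8-C15 of case B goes from about 65° in the starting form to 9° at the top of the barrier and to about 80° in the final form. At the top of the barrier the dihedral angle C16-C8-C15-C13 of case B comes to 180°. H10 sits on the methyl group, and H12 on the ring carbon attached to C14. On the edge where C16 of case B faces C14, the closest contact at the top of the barrier is H10···H12 at 1.86 Å. C11 is the carbon of the cyano group on C13. At the top of the barrier, where S9 of case B meets C13, S9···C11 is down to 2.72 Å. C8-C15 of case B goes from 1.48 Å in the starting form to 1.50 Å at the top of the barrier and to 1.48 Å in the final form. The angle C8-C15-C13 of case B keeps the value 119° from start to end. One way over the top was found for each molecule, and others may exist. The end minus the start of case B comes to 0.8 kcal/mol, and the two count as level.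

Case A passes over a barrier 24.7 kcal/mol lower than that of case B. Look also at the outer parts of the drawings: case A carries a thiophene ring, an amino group and a cyano group on its six-membered ring, and case B carries an amino group on its pyridine. These molecules differ in more than the groups next to the axis.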